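Problem. The hydroxy ketone `C#CC(=O)CO` fragments as `O=[C:5]([C:4]#[CH:1])[CH2:9][OH:8]>>O=[C:5]=[C:4]=[CH2:1].[O:8]=[CH2:9]`. How high is the barrier above the reactant, and how long are C1-H8, O8-H8 and C9-C5 at the transition state? The answer is wanted in the following convention. The data set of Grambow, Pattanaik and Green reports no path followed down from this saddle point; it checked that the motion of the imaginary mode fits the bonds that change. The saddle point and the energies at ωB97X-D3/def2-TZVP are the set's: electronic energies in the gas phase, each side as the set optimised it, the molecules of a side together as one complex. Ours, at B3LYP-D3(BJ)/def2-SVP on the set's geometries, are the bond orders (Wiberg, IAO basis), the IAO charges and any energy named at that level.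

Solution. The drawn structures fix the bookkeeping. In the reactant H8 is bonded to the hydroxyl oxygen O8, O8 to the methylene carbon C9, and C9 to the carbonyl carbon C5, which carries the alkyne carbon C4 and, beyond it, the terminal carbon C1. In the products the former H8 is bonded to C1, so C1-H8 forms, O8-H8 breaks and C9-C5 breaks. O8-C9 rises to a double bond, C5-C4 rises to a double bond, and C4-C1 drops to a double bond. The reacting atoms H8, O8, C9, C5, C4 and C1 form a ring of six atoms at the transition state.

The forecaster reasoned that a linear alkyne would have to bend toward the hydroxyl group to accept the hydrogen, which should cost energy. The forecaster thought that the cumulated product and the unsubstituted carbonyl fragment would be poor sinks, so the barrier was expected to be high. For the geometry, the forecaster pictured a hydrogen that should lie closer to oxygen than to carbon.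

How high is the climb? The calculation gives a 48.4 kcal/mol barrier above the reactant. On this energy, the blind forecast of 49.0 kcal/mol for the barrier came out 0.6 kcal/mol too high, which counts as a hit. The two sides differ by a reaction energy of 20.3 kcal/mol. For the back reaction there is a reverse barrier above the products' complex that comes to 28.1 kcal/mol.

Where does the hydrogen stand? The optimised saddle point has lengths of 1.26 Å for C1-H8 and 1.30 Å for O8-H8 and 1.92 Å for C9-C5 at the transition state. For the bond to carbon, the forecast of 1.48 Å for C1-H8 came out 0.22 Å too long. The forecast of 1.18 Å for O8-H8 came out 0.12 Å too short, which counts as a hit. How far has each bond come in bond order? At the transition state, C1-H8 and O8-H8 are about equally far along. As for the carbon-carbon bond, C9-C5 stands at 54% of its change in bond order at the transition state. Across the three, the three forming and breaking bonds have made 56% of their change in bond order on average, and this is a central transition state.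

The answer: a barrier of 48.4 kcal/mol above the reactant at ωB97X-D3/def2-TZVP; C1-H8 at 1.26 Å and O8-H8 at 1.30 Å and C9-C5 at 1.92 Å at the transition state.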